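The azide `CSc1ccc([N:3]=[N+:1]=[N-:2])cc1` carries its aryl ring, with the methylthio group in the para position, on N3. N1 stands in the middle of the three nitrogens, and N2 is the bare terminal atom. The alkene `O=[N+]([O-])[CH:9]=[CH2:6]` has a nitro group on C9, while C6 is an unsubstituted methylene end. Neither the aryl ring nor the nitro group has a bond among those that change; each rides on a reacting atom. Both branches of the fork leave from these same two molecules, and they differ in which end of the azide meets which end of the alkene.

One branch is the substituted carbon at terminal nitrogen path, `CSc1ccc([N:3]=[N+:1]=[N-:2])cc1.O=[N+]([O-])[CH:9]=[CH2:6]>>CSc1ccc([N:3]2[N:1]=[N:2][C@H:9]([N+](=O)[O-])[CH2:6]2)cc1`. Its new bonds are N3-C6 and N2-C9, and C6-C9 drops to a single bond, as does N1-N3. In the product `CSc1ccc([N:3]2[CH2:6][C@@H:9]([N+](=O)[O-])[N:2]=[N:1]2)cc1` the nitro group stands on the ring carbon bonded to N2, and the aryl-bearing N3 is bonded to the methylene carbon C6. The other branch is the substituted carbon at substituted nitrogen path, `CSc1ccc([N:3]=[N+:1]=[N-:2])cc1.O=[N+]([O-])[CH:9]=[CH2:6]>>CSc1ccc([N:3]2[N:1]=[N:2][CH2:6][C@H:9]2[N+](=O)[O-])cc1`. Its new bonds are N3-C9 and N2-C6, and C9-C6 again drops to a single bond, as does N1-N3. In the product `CSc1ccc([N:3]2[N:1]=[N:2][CH2:6][C@H:9]2[N+](=O)[O-])cc1` the nitro-bearing C9 is bonded directly to the aryl-bearing N3. Each product holds a five-membered ring of three nitrogens and two carbons.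

The forecaster reasoned that the methylthio group would make the azide somewhat richer in electrons. It reasoned that the occupied orbital of the azide should meet the empty orbital of the alkene. The forecaster mistakenly thought that the azide orbital would be largest on N2, when it is in fact larger on the substituted nitrogen N3, and took the alkene orbital to be largest on C6. It argued that large should pair with large, which on that mistaken ranking would join N2 to C6 and N3 to C9. The rival pairing was thought to join the two small coefficients, a slip in the reasoning, since on the forecaster's own ranking it would join large with small at each bond. The forecaster expected that the substituted carbon at substituted nitrogen path would have the lower barrier, and it judged that the electronic preference should give a clear gap.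

Unless something else is named, an energy here is an electronic energy at ωB97M-V/def2-TZVP on geometries from B3LYP-D3(BJ)/def2-SVP in the gas phase, and a barrier is counted from the separated molecules. The blind forecast that the substituted carbon at substituted nitrogen path would have the lower barrier does not hold: the barrier in electronic energy above the separated molecules at ωB97M-V/def2-TZVP//B3LYP-D3(BJ)/def2-SVP in the gas phase on the substituted carbon at substituted nitrogen path, 15.8 kcal/mol, is higher than that on the substituted carbon at terminal nitrogen path, 14.4 kcal/mol. On the size of the separation, the blind forecast of 3.0 kcal/mol for the gap by which the substituted carbon at substituted nitrogen path would lie below the other, both barriers taken in electronic energy above the separated molecules at ωB97M-V/def2-TZVP//B3LYP-D3(BJ)/def2-SVP in the gas phase, came out 4.4 kcal/mol too large.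

The next place to look is the transition state of each path, and for the bonds and atoms there, by bond order is meant the Wiberg bond order in the IAO basis, by charge the IAO charge, at B3LYP-D3(BJ)/def2-SVP. N3-C6 stands at 42% of its change in bond order at the transition state of the substituted carbon at terminal nitrogen path, and N2-C9 stands at 32% of its change in bond order. The rival transition state pairs the atoms the other way, and there N3-C9 stands at 28% of its change in bond order at the transition state of the substituted carbon at substituted nitrogen path, while N2-C6 stands at 46% of its change in bond order. The reacting atoms of this path form a ring of five atoms at the transition state. Within this structure, N2-C6 is further along than N3-C9 at the transition state of the substituted carbon at substituted nitrogen path. As for the position along the reaction, the transition state is early in both paths.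

The charges come next, beginning with the alkene carbons. The saddle point with N3 on the methylene end has C6 with a charge of -0.23 e at the transition state of the substituted carbon at terminal nitrogen path and C9 with a charge of -0.13 e. The rival saddle point has C6 with a charge of -0.26 e at the transition state of the substituted carbon at substituted nitrogen path and C9 with a charge of -0.09 e. On the azide side, the two paths are about the same in the charge on N3 and the charge on N2, all at the transition state.

Set side by side, the barrier in electronic energy above the separated molecules at ωB97M-V/def2-TZVP//B3LYP-D3(BJ)/def2-SVP in the gas phase of the substituted carbon at terminal nitrogen path lies 1.4 kcal/mol below that of the substituted carbon at substituted nitrogen path. At ωB97M-V/def2-TZVP, the substituted carbon at terminal nitrogen path is favoured over the substituted carbon at substituted nitrogen path, of the paths computed. Only some of the levels tried name this same path.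

The two ring products have energies of their own: the reaction energy in electronic energy between the separate, relaxed molecules of the two sides at ωB97M-V/def2-TZVP//B3LYP-D3(BJ)/def2-SVP in the gas phase on the substituted carbon at terminal nitrogen path, -29.1 kcal/mol, is higher than that on the substituted carbon at substituted nitrogen path, -32.0 kcal/mol. Finally, the barrier in electronic energy above the separated molecules at B3LYP-D3(BJ)/def2-SVP in the gas phase on the substituted carbon at substituted nitrogen path, 9.0 kcal/mol, and that on the substituted carbon at terminal nitrogen path, 9.6 kcal/mol, are about the same.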